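`CC(C)(C)[C@@H:6]1[CH:5]=[CH:1][CH2:9][S@:8](=O)[O:7]1>>CC(C)(C)/[CH:6]=[CH:5]/[CH:1]=[CH2:9].O=[S:8]=[O:7]`

`O=[N+]([O-])c1cccc([C@H:6]2[CH:5]=[CH:1][CH2:9][S@@:8](=O)[O:7]2)c1>>O=[N+]([O-])c1cccc(/[CH:6]=[CH:5]/[CH:1]=[CH2:9])c1.O=[S:8]=[O:7]`

The two reactions shown share their class: either one, taken from left to right as drawn, is a retro-hetero-Diels-Alder loss of sulfur dioxide from a sultine to a diene.

One group is swapped between the two drawings, the group on C6: a tert-butyl group in the tert-butyl member, a 3-nitrophenyl group in the 3-nitrophenyl member. The left-hand side of each reaction holds one molecule, a six-membered ring that runs C6, C5, C1, C9, S8, O7 and back to C6. Its one carbon-carbon double bond lies between C1 and C5, and S8 carries an oxygen outside the ring. The right-hand side holds two molecules: an open-chain diene made of C6, C5, C1 and C9, and sulfur dioxide, made of S8, O7 and that outer oxygen.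

The ring is cut in two places: C9-S8 breaks and C6-O7 breaks. C1-C5 drops to a single bond. C9-C1 rises to a double bond, C5-C6 rises to a double bond, and O7-S8 rises to a double bond.

The swapped group sits directly on C6, an atom whose bonds change, on both sides. On the left, C6 is the ring carbon bonded to O7; on the right, it is the substituted end of the diene. In the tert-butyl member, the atom attached to C6 is a carbon carrying three methyl groups. In the 3-nitrophenyl member, it is a benzene ring carbon, and the nitro group stands further off, at the meta position of that ring.

Both reaction energies are defined alike: the difference between the separate, relaxed molecules of the two sides, with the left-hand side subtracted; neither the kind of energy nor the level changes: each number is an electronic reaction energy at B3LYP-D3(BJ)/def2-SVP; structures are not part of the comparison: reactants and products are the gas-phase ones in both media; a difference of 1.0 kcal/mol or less is too close to call; above that, the lower reaction energy is the more negative or less positive one.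

In the gas phase, 15.2 kcal/mol is computed as the reaction energy of the tert-butyl member, 10.4 kcal/mol as that of the 3-nitrophenyl member; the difference comes to 4.8 kcal/mol, and the lower value belongs to the 3-nitrophenyl member.

The tert-butyl member has a reaction energy of 15.5 kcal/mol in a conductor-like polarizable continuum model of toluene, the 3-nitrophenyl member one of 10.3 kcal/mol, so that the 3-nitrophenyl member lies 5.2 kcal/mol lower.

The difference, the 3-nitrophenyl member's reaction energy less the tert-butyl member's, is itself a reaction energy: that of a formal exchange, the 3-nitrophenyl member's reaction run forwards and the tert-butyl member's run backwards.

On going from the gas phase to the conductor-like model of toluene the reaction energy of the tert-butyl member shifts by +0.3 kcal/mol, the one of the 3-nitrophenyl member by -0.1 kcal/mol: the difference goes from -4.8 kcal/mol to -5.2 kcal/mol, a change of 0.4 kcal/mol.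

From 221 reactions of this class 240 pairs were formed and counted: a pair's difference changes by a median of 0.2 kcal/mol, against 0.3 kcal/mol for a reaction energy alone, both as sizes; in eight pairs out of ten the change is 0.4 kcal/mol or less; ranking is possible in the gas phase for 132 pairs: in the conductor-like model of toluene the ranking comes out the same in 125, opposite in none, too close to call in 7; this pair is part of that count.

Given a further pair from this class, carry the difference in the gas phase over unchanged; eight times out of ten the difference in the conductor-like model of toluene lies within 0.4 kcal/mol of that; the lower member stays the lower in 125 of 132 pairs that can be ranked; single reaction energies are shifted more, but less than twice as much: 0.3 kcal/mol against 0.2 kcal/mol in the median; whether the continuum model is right in itself, these counts do not say.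

In this pair the difference changes by 0.4 kcal/mol, within the rule's 0.4 kcal/mol; in the gas phase as in the conductor-like model of toluene, the lower reaction energy belongs to the 3-nitrophenyl member.

How often such an estimate holds was counted on some computed cases of the class; for further cases it may hold less often.

Oxidised sulfur needs a larger basis than def2-SVP. With the geometries unchanged, a better level, ωB97M-V/def2-TZVP, gives gas-phase reaction energies of +8.3 kcal/mol for the tert-butyl member and +5.5 kcal/mol for the 3-nitrophenyl member.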